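I start with what is drawn. The first alcohol is `N#CCC[CH2:5][OH:6]`, the second is `COC[C@@H](O)[CH2:5][OH:6]`. In both, C5 bears H5 and is bonded to O6, and O6 bears H6. The reaction is `N#CCC[CH2:5][OH:6]>>[H][H].N#CCC[CH:5]=[O:6]`, and its partner is `COC[C@@H](O)[CH2:5][OH:6]>>COC[C@@H](O)[CH:5]=[O:6].[H][H]`. C5-H5 breaks, O6-H6 breaks, and H6-H5 forms. The reacting atoms make a ring of four atoms at the transition state.

What is changed? Only the group on C5, an atom that gives up a bond. In one member it is a 2-cyanoethyl group, with the cyano group at the end of a methylene chain. In the other, the carbon next to C5 bears a hydroxyl group and a methoxymethyl arm.

Now the outlook from the structures alone. The forecaster reasoned that H6 would leave like a proton and H5 like a hydride. It reasoned that an oxygen on the carbon next to C5 would pull electron density from C5 and should hamper the departure of H5. The forecaster thought that the neighbouring hydroxyl group would also stabilise the starting alcohol through a contact with O6. The forecaster judged that the distant cyano group would reach C5 only weakly. The chain should then act much like a plain alkyl group. The forecaster expected the cyanoethyl alcohol to have the lower barrier, and it expected the difference to be small.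

I need energies now, and the level is ωB97M-V/def2-TZVP//B3LYP-D3(BJ)/def2-SVP in the gas phase and the energies are given in electronic energy, unless something else is named; a barrier is counted from the minimum at the reactant end of the path. On the order of the two barriers, the blind forecast that the 2-cyanoethyl member would have the lower barrier holds: the barrier in electronic energy above the minimum at the reactant end of the path at ωB97M-V/def2-TZVP//B3LYP-D3(BJ)/def2-SVP in the gas phase for the 2-cyanoethyl member, 90.3 kcal/mol, is lower than that for the 1-hydroxy-2-methoxyethyl member, 91.8 kcal/mol. The blind forecast of 1.5 kcal/mol for the gap by which the 2-cyanoethyl member would lie below the other, both barriers taken in electronic energy above the minimum at the reactant end of the path at ωB97M-V/def2-TZVP//B3LYP-D3(BJ)/def2-SVP in the gas phase, came out exactly right, which counts as a hit. Said from one member to the other, the barrier in electronic energy above the minimum at the reactant end of the path at ωB97M-V/def2-TZVP//B3LYP-D3(BJ)/def2-SVP in the gas phase of the 1-hydroxy-2-methoxyethyl member lies 1.5 kcal/mol above that of the 2-cyanoethyl member.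

Next I look at each saddle point, and the bond orders are of Wiberg's kind, in the IAO basis, at B3LYP-D3(BJ)/def2-SVP. The changed group stands on C5. I ask about C5-H5 at once: the share of its change in bond order that C5-H5 has made at the transition state of the 2-cyanoethyl member, 59%, and that at the transition state of the 1-hydroxy-2-methoxyethyl member, 61%, are about the same. Its length comes next: C5-H5 at the transition state of the 2-cyanoethyl member, 1.47 Å, and that bond at the transition state of the 1-hydroxy-2-methoxyethyl member, 1.49 Å, are about the same. Then the bond on oxygen: the share of its change in bond order that O6-H6 has made at the transition state of the 2-cyanoethyl member, 80%, and that at the transition state of the 1-hydroxy-2-methoxyethyl member, 80%, are about the same, and O6-H6 at the transition state of the 2-cyanoethyl member, 1.39 Å, and that bond at the transition state of the 1-hydroxy-2-methoxyethyl member, 1.38 Å, are about the same. Then the new bond between the two hydrogens: the share of its change in bond order that H6-H5 has made at the transition state of the 2-cyanoethyl member, 26%, and the share of its change in bond order that H5-H6 has made at the transition state of the 1-hydroxy-2-methoxyethyl member, 26%, are about the same, and H6-H5 at the transition state of the 2-cyanoethyl member, 1.01 Å, and H5-H6 at the transition state of the 1-hydroxy-2-methoxyethyl member, 1.02 Å, are about the same.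

Within each member I check the sequence. At the transition state of the 2-cyanoethyl member, H6-H5 is less advanced than C5-H5, and at the transition state of the 2-cyanoethyl member, H6-H5 is less advanced than O6-H6. C5-H5 is further along than H5-H6 at the transition state of the 1-hydroxy-2-methoxyethyl member, and at the transition state of the 1-hydroxy-2-methoxyethyl member, O6-H6 is further along than H5-H6. As for the place on the path, the transition state is central in both members.

Where does the step end? In the calculation, the reaction energy in electronic energy between the minima at the two ends of the path at ωB97M-V/def2-TZVP//B3LYP-D3(BJ)/def2-SVP in the gas phase for the 1-hydroxy-2-methoxyethyl member, 22.4 kcal/mol, is lower than that for the 2-cyanoethyl member, 24.4 kcal/mol.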